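`[H]/[N:7]=[C:1](\N)C[C:9](C)(C)[CH2:5][CH3:6]`

Let us start with the bonds. C9-C1 forms and N7-H6 forms; C9-C5 breaks and C6-H6 breaks. Between them, C5-C6 rises to a double bond and C1-N7 drops to a single bond.

Now we draw it out. Our starting material is `[H]/[N:7]=[C:1](\N)C[C:9](C)(C)[CH2:5][CH3:6]`. C1 carries the imine nitrogen N7 and an amino group, and one methylene links it to the quaternary carbon C9. C9 bears two methyl groups and the ethyl arm, C5 then C6, with H6 on the terminal carbon. When the ethyl arm leaves C9, it departs as `[CH2:6]=[CH2:5]`, and its hydrogen H6 ends up on N7. C9 is then joined to C1, with the methylene still bridging them, so a three-membered carbon ring closes, giving `C[C:9]1(C)C[C:1]1(N)[NH2:7]` with two amino groups on C1.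

At the saddle point the reacting atoms form a ring of six: C1, N7, H6, C6, C5, C9. We write them round the board and every bond change lies on that loop.

The saddle point and the minima on both sides of it were optimised at B3LYP-D3(BJ)/def2-SVP, and the other levels are single points on those geometries. What is open for us? How high is the barrier for this step? And what does a change of level do to that number?

We fix our convention before any energy goes on the board: barriers are counted from the minimum at the reactant end of the path; unless something else is named they are given in electronic energy, in the gas phase, at B3LYP-D3(BJ)/def2-SVP.

We take the shifts ahead of the barriers themselves. For the dispersion-free variant on the same basis set, going from B3LYP-D3(BJ)/def2-SVP to B3LYP/def2-SVP//B3LYP-D3(BJ)/def2-SVP, in electronic energy in the gas phase, raises the barrier, counted from the minimum at the reactant end of the path, by 1.7 kcal/mol. For the other single-point level, going from B3LYP-D3(BJ)/def2-SVP to ωB97M-V/def2-TZVP//B3LYP-D3(BJ)/def2-SVP, in electronic energy in the gas phase, raises the barrier, counted from the minimum at the reactant end of the path, by 9.4 kcal/mol.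

Now the barriers, in the same order of levels. In the calculation, on the geometries optimised at B3LYP-D3(BJ)/def2-SVP, the saddle point's and those of the minima on both sides, the barrier in electronic energy above the minimum at the reactant end of the path in the gas phase comes to 88.5 kcal/mol at B3LYP-D3(BJ)/def2-SVP, 90.1 kcal/mol at B3LYP/def2-SVP and 97.9 kcal/mol at ωB97M-V/def2-TZVP.

That leaves the two ends of the path, the amidine on one side, the cyclopropane and ethene on the other. Where do they lie relative to each other? At the geometry's own level we write down a reaction energy of 47.9 kcal/mol in electronic energy between the minima at the two ends of the path at B3LYP-D3(BJ)/def2-SVP in the gas phase. Beside it goes a reaction energy of 45.3 kcal/mol in electronic energy between the minima at the two ends of the path at B3LYP/def2-SVP//B3LYP-D3(BJ)/def2-SVP in the gas phase. The third entry on the board is a reaction energy of 45.5 kcal/mol in electronic energy between the minima at the two ends of the path at ωB97M-V/def2-TZVP//B3LYP-D3(BJ)/def2-SVP in the gas phase.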